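`CC(C)(C)[N:5]=[N+:3]=[N-:6].CO/[CH:4]=[CH:2]/C`

A tert-butyl group is bonded to N5 of the azide, at one end of the chain N5, N3, N6; the alkene carries a methoxy group on C4 and a methyl group on C2. Drawn in full, the step is `CC(C)(C)[N:5]=[N+:3]=[N-:6].CO/[CH:4]=[CH:2]/C>>CO[C@@H:4]1[N:6]=[N:3][N:5](C(C)(C)C)[C@H:2]1C`. Two bonds form, N5-C2 and N6-C4, and the product holds a five-membered ring of N5, N3, N6, C4 and C2. C2-C4 drops to a single bond, and N5-N3 drops to a single bond. The step drawn here, read from left to right, is a 1,3-dipolar cycloaddition of an azide to an alkene.

How high is the saddle point of this step, and how does that height depend on the kind of energy and on the point from which it is counted? Unless something else is named, an energy here is an electronic energy at ωB97M-V/def2-TZVP on geometries from B3LYP-D3(BJ)/def2-SVP in the gas phase and a barrier is counted from the separated molecules. The calculation arrives at a barrier that comes to 22.9 kcal/mol above the separated molecules, in electronic energy at ωB97M-V/def2-TZVP//B3LYP-D3(BJ)/def2-SVP in the gas phase. Next along the ladder of energies comes a barrier that comes to 23.4 kcal/mol above the separated molecules, in electronic energy with zero-point energy at ωB97M-V/def2-TZVP//B3LYP-D3(BJ)/def2-SVP in the gas phase. Then comes a barrier that comes to 23.1 kcal/mol above the separated molecules, in enthalpy at ωB97M-V/def2-TZVP//B3LYP-D3(BJ)/def2-SVP in the gas phase. The next rung is a barrier that comes to 36.0 kcal/mol above the separated molecules, in free energy (harmonic, 1 atm) at ωB97M-V/def2-TZVP//B3LYP-D3(BJ)/def2-SVP in the gas phase. A different treatment of the low modes gives a barrier that comes to 36.7 kcal/mol above the separated molecules, in free energy (low modes after Grimme, 1 atm) at ωB97M-V/def2-TZVP//B3LYP-D3(BJ)/def2-SVP in the gas phase. The standard state of a free energy names the concentration to which every species is referred, and for dissolved species this is a fixed molarity in place of a fixed gas pressure. With that standard state the calculation has a barrier that comes to 34.1 kcal/mol above the separated molecules, in free energy (harmonic, 1 M) at ωB97M-V/def2-TZVP//B3LYP-D3(BJ)/def2-SVP in the gas phase, and beside it stands a barrier that comes to 34.8 kcal/mol above the separated molecules, in free energy (low modes after Grimme, 1 M) at ωB97M-V/def2-TZVP//B3LYP-D3(BJ)/def2-SVP in the gas phase.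

From where is the barrier counted? Every figure so far takes the separated molecules as its zero. The two molecules also form a complex at the reactant end of the path, and that minimum is a starting point of its own. From that minimum the calculation reports a barrier that comes to 25.6 kcal/mol above the complex of the two partners, in electronic energy at ωB97M-V/def2-TZVP//B3LYP-D3(BJ)/def2-SVP in the gas phase. Its free-energy counterpart is a barrier that comes to 27.7 kcal/mol above the complex of the two partners, in free energy (low modes after Grimme, 1 atm) at ωB97M-V/def2-TZVP//B3LYP-D3(BJ)/def2-SVP in the gas phase. How far apart do the two zeros lie? Counted from the complex of the two partners the barrier in electronic energy at B3LYP-D3(BJ)/def2-SVP in the gas phase is 4.8 kcal/mol higher than counted from the separated molecules. The depth of the complex is no sharp number here: in a double-zeta basis close partners borrow each other's basis functions, and that lowers both the complex and the transition state by a few kcal/mol against the separated molecules.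

Where does the step lead? The step has a reaction energy of -26.5 kcal/mol between the minima at the two ends of the path, in electronic energy at ωB97M-V/def2-TZVP//B3LYP-D3(BJ)/def2-SVP in the gas phase. It also has a reaction energy of -20.2 kcal/mol between the minima at the two ends of the path, in electronic energy at B3LYP-D3(BJ)/def2-SVP in the gas phase.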